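Start with the two drawings: `O=[C:5]1[CH:4]=[C:8](C(F)(F)F)[C@@H:1]1C(F)F` and `CC(=O)OC[C@@H:1]1[C:5](=O)[CH:4]=[C:8]1C(F)(F)F`. Both are four-membered ring ketones with a trifluoromethyl group on the ring double bond. In the labels, that group sits on C8 in both, C5 is the ring carbonyl carbon and C4 is the ring carbon bearing one hydrogen between C5 and C8. C1 is the one saturated ring carbon. It carries a hydrogen and the group that varies: difluoromethyl in one member, acetoxymethyl in the other.

The reaction as drawn for the difluoromethyl member is `O=[C:5]1[CH:4]=[C:8](C(F)(F)F)[C@@H:1]1C(F)F>>O=[C:5]=[CH:4]/[C:8](C(F)(F)F)=[CH:1]\C(F)F`. In it, C5-C1 breaks, C5-C4 rises to a double bond, C8-C1 rises to a double bond and C4-C8 drops to a single bond, and C5 ends up as the ketene carbon. The same four bonds change in the acetoxymethyl member. The group that varies sits directly on C1, an atom that loses a bond.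

The forecaster reasoned that C1 would lose electron density on the way to the transition state as the electrons of the breaking bond drained toward the carbonyl oxygen. It argued that groups on C1 able to donate should lower the barrier and that groups pulling density away from C1 should raise it. The acetoxymethyl group was thought to act as a substituted methyl that could donate toward C1. The forecaster reasoned that its ester oxygen would be one bond further out and its pull muted. The difluoromethyl group should draw density out of the reacting centre through its two carbon-fluorine bonds and offer no donation in return. The forecaster expected the acetoxymethyl member to have the lower barrier, and it guessed a size for the gap.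

Energies are given in electronic energy at ωB97M-V/def2-TZVP//B3LYP-D3(BJ)/def2-SVP in the gas phase, unless something else is named, and a barrier is counted from the minimum at the reactant end of the path. On the order of the two members: the blind forecast that the acetoxymethyl member would have the lower barrier holds: the barrier in electronic energy above the minimum at the reactant end of the path at ωB97M-V/def2-TZVP//B3LYP-D3(BJ)/def2-SVP in the gas phase for the difluoromethyl member, 29.4 kcal/mol, is higher than that for the acetoxymethyl member, 27.5 kcal/mol. The blind forecast of 2.0 kcal/mol for the gap by which the acetoxymethyl member would lie below the other, both barriers taken in electronic energy above the minimum at the reactant end of the path at ωB97M-V/def2-TZVP//B3LYP-D3(BJ)/def2-SVP in the gas phase, came out 0.1 kcal/mol too large, which counts as a hit.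

Read from one member to the other, the calculation says that the barrier in electronic energy above the minimum at the reactant end of the path at ωB97M-V/def2-TZVP//B3LYP-D3(BJ)/def2-SVP in the gas phase of the acetoxymethyl member lies 1.9 kcal/mol below that of the difluoromethyl member.

Now the two transition states. The bond to ask about is C5-C1, the one attached to the carbon with the varied group. Bond orders are Wiberg bond orders in the IAO basis, at B3LYP-D3(BJ)/def2-SVP. The share of its change in bond order that C5-C1 has made at the transition state of the difluoromethyl member, 62%, and that at the transition state of the acetoxymethyl member, 60%, are about the same. On where the saddle point sits along the path, the transition state is late in both members.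

For the product end of the path, the calculation finds that the reaction energy in electronic energy between the minima at the two ends of the path at ωB97M-V/def2-TZVP//B3LYP-D3(BJ)/def2-SVP in the gas phase for the difluoromethyl member, -3.0 kcal/mol, and that for the acetoxymethyl member, -3.6 kcal/mol, are about the same.

Last check for my notes, member by member. The difluoromethyl member has a barrier for the difluoromethyl member of 26.8 kcal/mol in electronic energy above the minimum at the reactant end of the path at B3LYP-D3(BJ)/def2-SVP in the gas phase. The acetoxymethyl member comes to a barrier for the acetoxymethyl member of 24.4 kcal/mol in electronic energy above the minimum at the reactant end of the path at B3LYP-D3(BJ)/def2-SVP in the gas phase.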